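Notes to self on the formate elimination, `CC[C@@H:7](C)[CH2:4][O:2][CH:5]=[O:9]>>CC[C:7](C)=[CH2:4].[O:2]=[CH:5][OH:9]`. Start from the drawing of `CC[C@@H:7](C)[CH2:4][O:2][CH:5]=[O:9]`. C7 is a tertiary carbon: it carries a methyl group, an ethyl group, the hydrogen H7 and the methylene carbon C4. C4 is bonded to the ester oxygen O2, O2 to the formyl carbon C5, and C5 is drawn with a double bond to the carbonyl oxygen O9. Counting H7, C7, C4, O2, C5 and O9 gives the ring of six reacting atoms at the transition state.

What has to happen, read from the two sides of the arrow. H7-O9 forms. H7-C7 breaks. C4-O2 breaks. C7-C4 rises to a double bond, which gives the alkene `C=C(C)CC`. O2-C5 rises to a double bond and C5-O9 drops to a single bond, which leaves formic acid, `O=CO`.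

Before any numbers, the blind forecast made from the structures alone. The forecaster pictured a cyclic elimination that would pass through no intermediate, so it expected a path with a single energy maximum. The forecaster reasoned that a hydrogen on a tertiary carbon should be easier to take away, since the alkyl groups would stabilise the developing alkene carbon. The forecaster thought that a formate should let go of the alkoxy carbon somewhat more readily than an acetate would. From both effects it expected a barrier under that of a plain ethyl ester. On the sequence, the forecaster argued that the carbonyl oxygen would engage the hydrogen while the carbon-oxygen bond, the stiffer one in the forecaster's view, would stretch afterwards. The forecaster judged that the transition state should be central.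

Now along the path. Conventions once, so I do not have to look them up again: the level is B3LYP-D3(BJ)/def2-SVP in the gas phase and the energies are given in electronic energy, unless something else is named; a barrier is counted from the minimum at the reactant end of the path. Also, bond orders are Wiberg bond orders in the IAO basis.

Reactant end, looking at where H7 stands between C7 and O9 and at the length of the bond from C4 to O2: at 3% of the stretch of the path in which the bonds change the electronic energy at B3LYP-D3(BJ)/def2-SVP in the gas phase is 20.3 kcal/mol above the minimum at the reactant end of the path, with H7-O9 at 1.77 Å (bond order 0.05), H7-C7 at 1.08 Å (0.86), C4-O2 at 1.49 Å (0.89).

Next thing to look at is the top. Where is it on the stretch? The transition state lies at 69% of the stretch of the path in which the bonds change. For the climb itself the path has a barrier of 49.8 kcal/mol in electronic energy above the minimum at the reactant end of the path at B3LYP-D3(BJ)/def2-SVP in the gas phase. The single point on the same geometry comes out as a barrier of 54.3 kcal/mol in electronic energy above the minimum at the reactant end of the path at ωB97M-V/def2-TZVP//B3LYP-D3(BJ)/def2-SVP in the gas phase. On the height, the blind forecast of 41.0 kcal/mol for the barrier in electronic energy above the minimum at the reactant end of the path at B3LYP-D3(BJ)/def2-SVP in the gas phase lies 8.8 kcal/mol under the calculated value. As for the position of the saddle point, the blind forecast that the transition state would be central holds: judged by how far the bond changes have come, the transition state is central.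

Do the three bonds switch one by one? The halfway marks: C4-O2 is half changed at 64% of the stretch of the path in which the bonds change; H7-C7 is half changed at 69% of that stretch; H7-O9 is half changed at 71% of that stretch. The blind forecast that H7-O9 would change before C4-O2 along the path has the numbers leaning against it: they put C4-O2 ahead, though not by enough on every measure for a firm call.

Then the product end, same three distances, with H7 now to be looked for at O9 and the two fragments to be checked at C4 and O2: at 98% of the stretch of the path in which the bonds change the electronic energy at B3LYP-D3(BJ)/def2-SVP in the gas phase is 30.6 kcal/mol above the minimum at the reactant end of the path, with H7-O9 at 0.99 Å (bond order 0.74), H7-C7 at 1.79 Å (0.08), C4-O2 at 2.22 Å (0.07).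

Shape of the whole profile, to close the notes: the blind forecast that the path would run in one stage holds: the path runs in one stage.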